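The forecaster thought first of the small ring in which the ethyl carbon would have to change partners. Anyone can read the step off the drawn structures. The reactant is `C[N:5](C)[C@@H:7](O)[O:8][CH2:2]C`. In it C7 is bonded to N5 of the dimethylamino group, to a hydroxyl oxygen and to O8, and O8 is bonded to C2 of the ethyl group. The products are `O[CH:7]=[O:8]` and `C[N:5](C)[CH2:2]C`. Between these pictures C2-N5 forms, C2-O8 breaks and C7-N5 breaks, and C7-O8 rises to a double bond. The reacting atoms C2, O8, C7 and N5 form a ring of four atoms at the transition state.

How high did the forecaster expect the barrier to be? The forecaster reasoned that N5 would have to reach C2 from the side while O8 was still attached to it. It reasoned that the backside approach usual for displacement at a saturated carbon would be impossible in so small a ring. The forecaster expected poor overlap and tight ring angles to make the step costly. Two things were expected to help. The forecaster judged the dimethylamino nitrogen to be a good nucleophile. It thought that the hydroxyl oxygen on C7 would push electron density into the growing carbonyl group, so that loss of the amine from C7 should be easy. The forecaster concluded that the ring constraint would outweigh both helps.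

What did it expect of the geometry? The new bond from C2 to N5 should be partly made at the saddle point. The bond from C7 to N5 was expected to be stretched beyond its normal length but not gone. The forecaster pictured bond making and bond breaking as advancing to the same degree, so that the transition state would be central.

The RGD1 data set reports no path followed from this saddle point at a DFT level; it assigned the saddle point to this reaction with a trained classifier. The saddle point and the energies are the set's: electronic energies at B3LYP-D3/TZVP in the gas phase, each side as the set optimised it, each molecule on its own. Ours, at B3LYP-D3(BJ)/def2-SVP on the set's geometries, are the bond orders (Wiberg, IAO basis) and the IAO charges.

How close is C2 to N5 at the saddle point? The optimised structure has a C2-N5 distance of 2.20 Å at the transition state. The forecast of 2.10 Å for C2-N5 was 0.10 Å too short, which counts as a hit.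

What of the bond that C2 gives up? On the oxygen side the structure shows a C2-O8 distance of 2.16 Å.

How long is the bond between C7 and the nitrogen? The same geometry holds a C7-N5 distance of 1.50 Å. On this length, the forecast of 1.85 Å for C7-N5 was 0.35 Å too long.

What do the bond orders say about these three bonds? At C2 the analysis finds a C2-N5 bond order of 0.39 and a C2-O8 bond order of 0.39. Set against the nitrogen's bond to C7, the bond order of C2-O8 at the transition state, 0.39, is smaller than that of C7-N5, 0.88. The carbonyl bond in the making carries a C7-O8 bond order of 1.19 at the transition state.

How far has each bond come? In shares of the change between reactant and product, C2-O8 stands at 59% of its change in bond order, and C2-N5 stands at 38% of its change in bond order. For the third bond, C7-N5 stands at 12% of its change in bond order. Taken one by one, these bonds have advanced less evenly than the forecaster pictured. Over all of them, the three forming and breaking bonds have made 37% of their change in bond order on average. Now the place of the saddle point between the two sides: the blind forecast that the transition state would be central does not hold: this is an early transition state.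

How do the two sides compare in energy? The calculation gives a 1.0 kcal/mol reaction energy. For the way back it has a 57.7 kcal/mol reverse barrier above the separate products.

How high is the climb in the forward direction? The saddle point stands at a barrier of 58.7 kcal/mol above the reactant. The blind forecast of 46.0 kcal/mol for the barrier was 12.7 kcal/mol too low.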